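What could the forecaster see, and what stayed hidden from it? It saw the structures, the bonds that change, the level and the medium. It saw no number of the calculation. The reaction as drawn is `C=[CH:4]C.C/[N:3]=[CH:9]/C>>C=[C:4](C)[C@@H:9](C)[NH:3]C`. Partner A is `C=[CH:4]C`, which bears C4 and H4, and partner B is `C/[CH:9]=[N:3]/C`, which bears N3 and C9. The drawing can be read without any computer. C4 carries a methyl group, a methylene end joined by a double bond, and H4. C9 carries a methyl group and a hydrogen, and N3 carries a methyl group. C9-C4 forms, N3-H4 forms and C4-H4 breaks, while C9-N3 drops to a single bond. C4 keeps its double bond to the methylene end. The reacting atoms form a ring of four atoms at the transition state.

What should one make of that from the structures alone? The forecaster reasoned that C4-H4 would have to act as the nucleophile toward C9 and deliver its hydrogen to N3 at once. It thought that this bond would be strong and largely unpolarised, and that C4 would offer no lone pair to lower the cost. It expected the hydrogen transfer to be forced into a bent arrangement. The forecaster judged that the methyl groups would do little to help and that C9 would be only weakly electrophilic. It concluded that the addition should be intrinsically difficult, with a barrier to match. The forecaster assumed that a transition state of this kind would be roughly synchronous. It expected the carbon-carbon bond to be partly made but still long, and it expected N3-H4 to be clearly stretched with the hydrogen between the two heavy atoms. It concluded that the transition state would be central, with both new bonds partly made and the old one partly broken.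

Now to the calculation, one question at a time. What has to be known first is how close the two partners come at the saddle point. The optimised structures have a C9-C4 distance of 1.53 Å at the product end of the path and a C9-C4 distance of 2.07 Å at the transition state. The forecast of 2.15 Å for C9-C4 was 0.08 Å too long, which counts as a hit.

And where does the hydrogen stand? Its old bond shows a C4-H4 distance of 1.10 Å at the reactant end of the path and a C4-H4 distance of 1.46 Å at the transition state. On the nitrogen side the computed path has an N3-H4 distance of 1.02 Å at the product end of the path and an N3-H4 distance of 1.39 Å at the transition state. The forecast of 1.35 Å for N3-H4 was 0.04 Å too short, which counts as a hit.

Distances alone say nothing about height, so energies must come in. A height needs its terms fixed: what follows is electronic energy at M06-2X/def2-TZVP on geometries from B3LYP-D3(BJ)/def2-SVP in the gas phase wherever nothing else is named, with each barrier counted from the complex of the two partners. What does it cost to bring each partner into its shape at the saddle point? The electronic distortion energy of partner B at B3LYP-D3(BJ)/def2-SVP in the gas phase, 17.0 kcal/mol, is smaller than that of partner A, 39.9 kcal/mol. Beside these costs the calculation places an electronic interaction energy of 25.3 kcal/mol between the two distorted partners at the transition state at B3LYP-D3(BJ)/def2-SVP in the gas phase. And how do the two ends of the path compare? They are separated by a reaction energy of -14.8 kcal/mol in electronic energy between the minima at the two ends of the path at M06-2X/def2-TZVP//B3LYP-D3(BJ)/def2-SVP in the gas phase. How high is the barrier itself, and does the answer hang on the method? On the geometries optimised at B3LYP-D3(BJ)/def2-SVP, the saddle point's and those of the minima on both sides, the barrier in electronic energy above the complex of the two partners in the gas phase comes to 86.3 kcal/mol at B3LYP-D3(BJ)/def2-SVP, 88.1 kcal/mol at ωB97M-V/def2-TZVP and 87.2 kcal/mol at M06-2X/def2-TZVP. The blind forecast of 52.0 kcal/mol for the barrier in electronic energy above the complex of the two partners at M06-2X/def2-TZVP//B3LYP-D3(BJ)/def2-SVP in the gas phase was 35.2 kcal/mol too low.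

Where do the charges go as the hydrogen moves? The next question needs its own terms: by bond order is meant the Wiberg bond order in the IAO basis, by charge the IAO charge, at B3LYP-D3(BJ)/def2-SVP. For the migrating hydrogen the calculation has a charge of 0.14 e on H4 at the reactant end of the path and a charge of 0.33 e on H4 at the transition state. The atom receiving it shows a charge of -0.27 e on N3 at the reactant end of the path and a charge of -0.49 e on N3 at the transition state. The two carbons that join show a charge of -0.11 e on C4 at the reactant end of the path and a charge of -0.17 e on C4 at the transition state, then a charge of 0.05 e on C9 at the reactant end of the path and a charge of 0.12 e on C9 at the transition state.

What do the bonds themselves show at the saddle point? The old double bond of the imine stands with C9-N3 with a bond order of 1.18, and the bond giving up its hydrogen stands with C4-H4 with a bond order of 0.24. For the two new bonds, the bond order of C9-C4 at the transition state, 0.36, is larger than that of N3-H4, 0.27.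

How many stages does the path have? The path runs in one stage. So how far has each bond come at its one saddle point? C9-C4 has covered 37% of the way to its product bond order at the transition state, and N3-H4 has covered 29% of the way to its product bond order. For the bond that breaks, C4-H4 has covered 74% of the way to its product bond order. With this bond ahead of both new ones, the transition state is less synchronous than the forecaster assumed. The three forming and breaking bonds have made 46% of their change in bond order on average. The blind forecast that the transition state would be central holds: the saddle point is central.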